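The forecaster thought at once of a dipole closing onto an alkene. What the drawn structures show comes before its reasoning. Partner A is `[CH2:1]=[N+:7](C)[N-:2]C(C)=O`, which bears C1, N2 and N7, and partner B is `[CH2:5]=[CH:6]N(C)C`, which bears C5 and C6. In partner A the methylene carbon C1 is doubly bonded to the positively charged N7, which bears a methyl group and is joined to the negatively charged N2. N2 in turn carries the acetyl group. In partner B the methylene carbon C5 is doubly bonded to C6, and C6 carries the dimethylamino group. The product `CC(=O)[N:2]1[C@@H:6](N(C)C)[CH2:5][CH2:1][N:7]1C` is a five-membered ring. To reach it, C1-C5 forms and N2-C6 forms, while C1-N7 drops to a single bond and C5-C6 drops to a single bond. The whole change is `CC(=O)[N-:2][N+:7](C)=[CH2:1].CN(C)[CH:6]=[CH2:5]>>CC(=O)[N:2]1[N:7](C)[CH2:1][CH2:5][C@@H:6]1N(C)C`, and the transition state considered is the exo one.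

The forecaster reasoned that partner A would take up electron density and that partner B would supply it. It reasoned that the acetyl group would spread the negative charge of N2 and would leave C1 as the electrophilic end of partner A. The forecaster argued that the dimethylamino group would push electron density onto C5. The contact of C1 with C5 was therefore expected to be the closer one at the saddle point. The forecaster judged N2 to be the less electrophilic end of partner A, and it judged C6 to be the less nucleophilic carbon of partner B. The separation of N2 and C6 was accordingly expected to stay the longer of the two. The forecaster thought the two partners electronically well paired, so the electronic part of the barrier should be small. Most of the cost in free energy was expected to come from bringing two molecules together and freezing their rotations and translations. The forecaster concluded that the transition state would come early on the way to the ring, and it expected the nitrogen side of the ring to be still open there.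

The frontier orbitals of the separate partners come first in the calculation: the gap from the HOMO of partner B to the LUMO of partner A at B3LYP-D3(BJ)/def2-SVP, 3.5 eV, is smaller than the gap from the HOMO of partner A to the LUMO of partner B at B3LYP-D3(BJ)/def2-SVP, 7.1 eV. The optimised saddle point has a single imaginary frequency of 178i cm-1. Within that mode, of the stretching of the two forming bonds in the imaginary mode, C1-C5 makes up 87%. The geometry is taken bond by bond. On the carbon side the optimised structure has a C1-C5 distance of 2.38 Å at the transition state, against a C1-C5 distance of 1.54 Å at the product end of the path. The blind forecast of 2.05 Å for C1-C5 at the transition state came out 0.33 Å too short. On the nitrogen side the saddle point shows an N2-C6 distance of 2.77 Å, against an N2-C6 distance of 1.51 Å at the product end of the path. For this second contact, the blind forecast of 2.70 Å for N2-C6 at the transition state came out 0.07 Å too short, which counts as a hit.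

How far the bonding has changed at this geometry is a matter of bond orders, and a convention is needed: by bond order is meant the Wiberg bond order in the IAO basis, by charge the IAO charge, at B3LYP-D3(BJ)/def2-SVP. The two contacts carry a C1-C5 bond order of 0.26 at the transition state and an N2-C6 bond order of 0.08. The other two changing bonds show a C1-N7 bond order of 1.48 and a C5-C6 bond order of 1.54. Expressed as progress, on average the two forming bonds stand at 14% of their change in bond order. Where the saddle point lies along the path: the blind forecast that the transition state would be early holds: the saddle point is early.

The energies remain, and they too need a convention: unless something else is named, an energy here is a free energy (low modes after Grimme, 1 atm) at ωB97M-V/def2-TZVP on geometries from B3LYP-D3(BJ)/def2-SVP in the gas phase, and a barrier is counted from the separated molecules. Ring closure comes with a -28.3 kcal/mol reaction energy in free energy (low modes after Grimme, 1 atm) between the separate, relaxed molecules of the two sides at ωB97M-V/def2-TZVP//B3LYP-D3(BJ)/def2-SVP in the gas phase. The climb to the exo saddle point comes out as a barrier of 24.6 kcal/mol in free energy (low modes after Grimme, 1 atm) above the separated molecules at ωB97M-V/def2-TZVP//B3LYP-D3(BJ)/def2-SVP in the gas phase. As to its height, the blind forecast of 18.0 kcal/mol for the barrier in free energy (low modes after Grimme, 1 atm) above the separated molecules at ωB97M-V/def2-TZVP//B3LYP-D3(BJ)/def2-SVP in the gas phase came out 6.6 kcal/mol too low.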